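I start with what is drawn. The first molecule is `Br[C:5]([CH:3]=[CH2:4])=[CH2:8]`. Its bromine sits on C5. C5 is double-bonded to the methylene end C8 and single-bonded to C3. C3 is double-bonded to the other methylene end, C4. So I have a diene of four carbons with a bromine on an inner carbon. The second molecule is `COC[CH:6]=[O:2]`, an aldehyde. Its carbonyl carbon C6 carries one hydrogen and a methoxymethyl group, and O2 is double-bonded to C6.

Each diene end needs a partner, and the partners are C6 and O2. That is the fork. On the para paths, C4-C6 and C8-O2 are the new bonds. The exo para path leads to `COC[C@@H:6]1[CH2:4][CH:3]=[C:5](Br)[CH2:8][O:2]1`, and the endo para path leads to `COC[C@H:6]1[CH2:4][CH:3]=[C:5](Br)[CH2:8][O:2]1`. These products are mirror images, and each para path gives both. On the meta paths, C8-C6 and C4-O2 are the new bonds, and the exo and endo forms both lead to `COC[C@H:6]1[CH2:8][C:5](Br)=[CH:3][CH2:4][O:2]1`. Either way two bonds form, the double bonds C6-O2, C3-C4 and C5-C8 drop to single bonds, and C3-C5 rises to a double bond. The product ring has six atoms, one of them oxygen. That makes four paths from one pair of molecules.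

What would one expect from the structures alone? The forecaster reasoned that C6 would be the electrophilic end of the carbonyl and O2 the nucleophilic end. It reasoned that the bromine on C5 would enrich the neighbouring terminus C8. C8 should therefore bond to C6, and C4 should bond to O2. The meta paths should therefore lie below the para paths. The forecaster judged the para paths a mismatch of polarity. The forecaster argued that endo should lie a little below exo in both sets, through a weak contact of the ether group with the diene. Regiochemistry should be the larger of the two effects.

Now to the barriers: energies are given in electronic energy at ωB97M-V/def2-TZVP//B3LYP-D3(BJ)/def2-SVP in the gas phase, unless something else is named, and a barrier is counted from the separated molecules. The blind forecast that the barriers would rise in the order the endo meta path, the exo meta path, the endo para path and the exo para path does not hold: in rising order of the barrier in electronic energy above the separated molecules at ωB97M-V/def2-TZVP//B3LYP-D3(BJ)/def2-SVP in the gas phase: the endo meta path, 20.9 kcal/mol; the endo para path, 23.3 kcal/mol; the exo meta path, 24.5 kcal/mol, and the exo para path, 25.5 kcal/mol, about the same.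

I move on to the transition states themselves. The bond orders are of Wiberg's kind, in the IAO basis and the charges are IAO charges, at B3LYP-D3(BJ)/def2-SVP. At each one the reacting atoms form a ring of six atoms. I take the exo para path, where the saddle point shows C4-C6 at 2.07 Å and C8-O2 at 2.02 Å at the transition state of the exo para path. The transition state of the exo para path is central. The endo para path is next, with C4-C6 at 2.03 Å and C8-O2 at 2.03 Å at the transition state of the endo para path. The transition state of the endo para path is central.

Then the meta pair. On the exo meta path I find C8-C6 at 2.01 Å and C4-O2 at 2.10 Å at the transition state of the exo meta path. At the transition state of the exo meta path, C8-C6 is further along than C4-O2. The transition state of the exo meta path is early. The endo meta path has C8-C6 at 2.03 Å and C4-O2 at 2.05 Å at the transition state of the endo meta path. The transition state of the endo meta path is central.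

Now the charges on the two diene ends. The exo para path carries a charge of -0.28 e on C4 at the transition state of the exo para path and a charge of -0.13 e on C8. The endo para path carries a charge of -0.28 e on C4 at the transition state of the endo para path and a charge of -0.14 e on C8. The exo meta path carries a charge of -0.29 e on C8 at the transition state of the exo meta path and a charge of -0.13 e on C4. The endo meta path carries a charge of -0.29 e on C8 at the transition state of the endo meta path and a charge of -0.13 e on C4.

And the carbonyl pair? I check one path of each kind. The endo para path has a charge of 0.17 e on C6 at the transition state of the endo para path and a charge of -0.44 e on O2. The endo meta path has a charge of 0.17 e on C6 at the transition state of the endo meta path and a charge of -0.45 e on O2.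

What about the two sides of the reaction? In rising order of the reaction energy in electronic energy between the separate, relaxed molecules of the two sides at ωB97M-V/def2-TZVP//B3LYP-D3(BJ)/def2-SVP in the gas phase: the endo para path, -30.8 kcal/mol, and the exo para path, -30.8 kcal/mol, and the endo meta path, -30.5 kcal/mol, and the exo meta path, -30.5 kcal/mol, about the same.

I also want a second set of barriers. The calculation has a barrier on the exo para path of 20.2 kcal/mol in electronic energy above the separated molecules at B3LYP-D3(BJ)/def2-SVP in the gas phase. Beside it stands a barrier on the endo para path of 17.9 kcal/mol in electronic energy above the separated molecules at B3LYP-D3(BJ)/def2-SVP in the gas phase. Then comes a barrier on the exo meta path of 19.1 kcal/mol in electronic energy above the separated molecules at B3LYP-D3(BJ)/def2-SVP in the gas phase. Finally I note a barrier on the endo meta path of 15.3 kcal/mol in electronic energy above the separated molecules at B3LYP-D3(BJ)/def2-SVP in the gas phase.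

Back to the gaps. The four paths span a range of 4.6 kcal/mol between the lowest and the highest value of the barrier in electronic energy above the separated molecules at ωB97M-V/def2-TZVP//B3LYP-D3(BJ)/def2-SVP in the gas phase in the series. The barrier in electronic energy above the separated molecules at ωB97M-V/def2-TZVP//B3LYP-D3(BJ)/def2-SVP in the gas phase of the endo meta path lies 4.6 kcal/mol below that of the exo para path. Within the meta pair, the barrier in electronic energy above the separated molecules at ωB97M-V/def2-TZVP//B3LYP-D3(BJ)/def2-SVP in the gas phase of the endo meta path lies 3.6 kcal/mol below that of the exo meta path. For the two endo paths, the barrier in electronic energy above the separated molecules at ωB97M-V/def2-TZVP//B3LYP-D3(BJ)/def2-SVP in the gas phase of the endo para path lies 2.4 kcal/mol above that of the endo meta path. That settles my last question: the endo meta path is favoured over the endo para path, of the paths computed.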